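`Fc1c(F)c(F)c([C:8]([CH:5]=[C:7]=[O:4])=[O:1])c(F)c1F.C[CH:9]=[O:6]>>C[C@@H:9]1[O:1][C:8](c2c(F)c(F)c(F)c(F)c2F)=[CH:5][C:7](=[O:4])[O:6]1`

`C[Si](C)(C)[C:8](=[O:1])[CH:5]=[C:7]=[O:4].C[CH:9]=[O:6]>>C[Si](C)(C)[C:8]1=[CH:5][C:7](=[O:4])[O:6][C@H:9](C)[O:1]1`

The pair shown is made of two reactions of a single class: from left to right as drawn, a [4+2] cycloaddition of an alpha-oxoketene with a carbonyl compound to a 1,3-dioxin-4-one each time.

The single change between the two structures is the group on C8: a pentafluorophenyl group, bound through a ring carbon, in the pentafluorophenyl member, and a trimethylsilyl group, bound through silicon, in the trimethylsilyl member. On the left-hand side of each reaction stand two separate molecules. One is the alpha-oxoketene, in which C8 carries O1 as a carbonyl oxygen and is joined through C5 to C7, the ketene carbon bearing O4. The other is acetaldehyde, with its carbonyl double bond between C9 and O6. On the right-hand side stands one molecule, a six-membered ring that runs O1, C8, C5, C7, O6, C9 and back to O1. The right-hand side has two bonds that the left-hand side lacks, the same two in both members: O1-C9 forms, and C7-O6 forms. No bond is lost altogether. O1-C8 drops to a single bond, C5-C7 drops to a single bond, and C9-O6 drops to a single bond, while C8-C5 rises to a double bond. On each side the changed group is attached to C8, an atom whose bonds change; O1 and C5 are next to it, and O1 carries one of the new bonds.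

The level B3LYP-D3(BJ)/def2-SVP and electronic energy are common to the four reaction energies; structures are not part of the comparison: reactants and products are the gas-phase ones in both media; a difference of 1.0 kcal/mol or less is too close to call; above that, the lower reaction energy is the more negative or less positive one; a reaction energy is, for both members, the difference between the separate, relaxed molecules of the two sides, left-hand side subtracted from right-hand side.

The pentafluorophenyl member has a reaction energy of -33.6 kcal/mol in the gas phase, the trimethylsilyl member one of -37.6 kcal/mol; the trimethylsilyl member's reaction energy is the lower of the two, by 4.0 kcal/mol.

In a conductor-like polarizable continuum model of toluene the reaction energy of the pentafluorophenyl member is -32.6 kcal/mol and that of the trimethylsilyl member -36.7 kcal/mol: a difference of 4.1 kcal/mol, and the trimethylsilyl member lies lower.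

On paper, the trimethylsilyl member's reaction forwards and the pentafluorophenyl member's backwards add up to an exchange, whose energy is the trimethylsilyl member's reaction energy less the pentafluorophenyl member's.

The pentafluorophenyl member's reaction energy shifts by +1.0 kcal/mol between the gas phase and the conductor-like model of toluene; the trimethylsilyl member's shifts by +0.9 kcal/mol: the difference goes from -4.0 kcal/mol to -4.1 kcal/mol, a change of 0.1 kcal/mol.

For this class the count runs over 824 pairs, which draw on 468 reactions: the median sizes are 0.9 kcal/mol for the shift of a reaction energy and 0.3 kcal/mol for the change of a difference; in eight pairs out of ten the change stays at 0.6 kcal/mol or less; of 551 pairs with a lower member in the gas phase, that member is still the lower in the conductor-like model of toluene in 524, the other one in none, and the call is too close in 27; that count includes this pair.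

On a further pair from this class, take the difference as it stands in the gas phase and use that value in the conductor-like model of toluene: eight pairs out of ten stay within 0.6 kcal/mol; in 524 of the 551 ranked pairs the lower member stays the same; one reaction energy alone shifts by 0.9 kcal/mol in the median, at least double the 0.3 kcal/mol of a difference; whether the continuum model is right in itself, these counts do not say.

The rule, applied to this pair, misses by 0.1 kcal/mol, within the 0.6 kcal/mol allowed; the ranking is the same both times: the trimethylsilyl member lies lower in the gas phase and in the conductor-like model of toluene.

How often such an estimate holds was counted on some computed cases of the class; for further cases it may hold less often.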